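In `Br[C:9]#[CH:5]` the alkyne carbon C9 carries a bromine atom and C5 carries a hydrogen atom, while in `C[B:1](Cl)[Cl:8]` the boron atom B1 carries a methyl group and two chlorine atoms, one of them Cl8. The product as drawn is `C[B:1](Cl)/[CH:5]=[C:9](/Br)[Cl:8]`. Here C5 is bonded to boron and hydrogen, C9 to bromine and Cl8, and B1 keeps its methyl group and its other chlorine atom. C5-B1 and C9-Cl8 are new bonds, B1-Cl8 breaks, and C5-C9 drops to a double bond. The step drawn here, read from left to right, is a haloboration of an alkyne, boron and the halogen adding to one side over four centres. How high is the saddle point between these two ends? How does that height change with the kind of energy quoted? And where does the step end relative to its start? Unless the sentence names something else, read every energy as electronic energy at ωB97M-V/def2-TZVP on geometries from B3LYP-D3(BJ)/def2-SVP in the gas phase and every barrier as measured from the separated molecules. On this footing the saddle point has a barrier of 19.3 kcal/mol at ωB97M-V/def2-TZVP//B3LYP-D3(BJ)/def2-SVP in the gas phase, in electronic energy, above the separated molecules. Zero-point energy is the next term, and the calculation arrives at a barrier of 19.8 kcal/mol at ωB97M-V/def2-TZVP//B3LYP-D3(BJ)/def2-SVP in the gas phase, in electronic energy with zero-point energy, above the separated molecules. The barrier, counted from the separated molecules, moves by 0.5 kcal/mol when electronic energy with zero-point energy takes the place of electronic energy at B3LYP-D3(BJ)/def2-SVP in the gas phase: the two values count as about the same. Enthalpy comes next, and here the same saddle point has a barrier of 19.1 kcal/mol at ωB97M-V/def2-TZVP//B3LYP-D3(BJ)/def2-SVP in the gas phase, in enthalpy, above the separated molecules. The barrier, counted from the separated molecules, moves by 0.2 kcal/mol when enthalpy takes the place of electronic energy at B3LYP-D3(BJ)/def2-SVP in the gas phase: the two values count as about the same. The free energy of activation is the difference in Gibbs free energy between the saddle point and the starting molecules, each taken at a stated temperature and standard state. For this step the harmonic treatment yields a barrier of 31.4 kcal/mol at ωB97M-V/def2-TZVP//B3LYP-D3(BJ)/def2-SVP in the gas phase, in free energy (harmonic, 1 atm), above the separated molecules. The barrier, counted from the separated molecules, rises by 12.1 kcal/mol when free energy (harmonic, 1 atm) takes the place of electronic energy at B3LYP-D3(BJ)/def2-SVP in the gas phase. The low vibrational modes can also be handled after Grimme, and that treatment yields a barrier of 31.6 kcal/mol at ωB97M-V/def2-TZVP//B3LYP-D3(BJ)/def2-SVP in the gas phase, in free energy (low modes after Grimme, 1 atm), above the separated molecules. The standard state is the remaining choice, and the molar one carries a barrier of 29.5 kcal/mol at ωB97M-V/def2-TZVP//B3LYP-D3(BJ)/def2-SVP in the gas phase, in free energy (harmonic, 1 M), above the separated molecules in the harmonic treatment and a barrier of 29.7 kcal/mol at ωB97M-V/def2-TZVP//B3LYP-D3(BJ)/def2-SVP in the gas phase, in free energy (low modes after Grimme, 1 M), above the separated molecules with low modes after Grimme. The step shows a reaction energy of -17.2 kcal/mol at ωB97M-V/def2-TZVP//B3LYP-D3(BJ)/def2-SVP in the gas phase, in electronic energy, between the minima at the two ends of the path. The same path shows a reaction energy of -19.4 kcal/mol at B3LYP-D3(BJ)/def2-SVP in the gas phase, in electronic energy, between the minima at the two ends of the path.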